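Two bonds are at stake in `c12c(ccc(c2)Br)c(C2C(=O)c3c(N=2)cc(cc3)Br)[c:7]([O-:2])[nH]1.[Br:1][CH2:8]C=C>>c1c(Br)cc2c(C(C(c3[c:7]([O:2][CH2:8]C=C)[nH]c4c3ccc(Br)c4)=N2)=O)c1.[Br-:1]`: O2-C8 forms and C8-Br1 breaks. In kind, the step is an SN2 attack on an alkyl halide by an aryloxide.

In the substrate O2 carries the negative charge and is bonded to C7 alone. C8 is the methylene carbon of the allyl bromide, and it bears Br1. In the products O2 is bonded to both C7 and C8, and Br1 stands alone as bromide.

How high is the barrier of this step? And is it one number, or does it depend on the kind of energy and on the zero of the count?

For the energies in this account, gas-phase electronic energy is meant, counted from the isolated molecules, except where stated. Coordinates and energies stem from the neural network potential OrbMol v2. For the step itself the computation shows a barrier that comes to 12.9 kcal/mol above the separate molecules, in electronic energy. The path began from a single starting conformer.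

What happens to that figure when the bare electronic energy gives way to free energy? Free energy (298 K, 1 atm, Grimme's treatment of low modes) in place of electronic energy raises the barrier from the separate molecules by 13.9 kcal/mol. In the treatment of low modes after Grimme, the entropy of each vibration lies between that of a harmonic oscillator and that of a free rotor, nearer the rotor the softer the vibration, while zero-point energy and enthalpy stay harmonic. The same saddle point then carries a barrier that comes to 26.8 kcal/mol above the isolated molecules, in free energy.

From where is the barrier counted? The separated molecules are one zero; the other is the minimum in which the two partners lie together as a pair. This second zero gives a barrier that comes to 23.3 kcal/mol above the complex of both partners, in electronic energy. Set side by side, from the complex of both partners the electronic barrier is 10.4 kcal/mol higher than from the isolated molecules. For the same pair the free-energy figure is a barrier that comes to 24.1 kcal/mol above the complex of the two partners, in free energy. The potential was trained to match ωB97M-V in def2-TZVPD.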